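`[CH:5]#[N+:6][NH-:7].C[C:1](C)=[CH:3]C1CC1`

The ring of five atoms in which the bonds change, C5, N6, N7, C3 and C1, can be read from the reaction as drawn: `[CH:5]#[N+:6][NH-:7].C[C:1](C)=[CH:3]C1CC1>>C[C:1]1(C)[CH:5]=[N:6][NH:7][C@@H:3]1C1CC1`. In the three-atom partner, C5 carries a hydrogen and is drawn with a triple bond to N6, which bears the positive charge, while N7 carries a hydrogen and the negative charge. In the other partner, C1 holds two methyl groups, and C3 holds a hydrogen and a cyclopropyl group. C5-C1 forms, N7-C3 forms, and C1-C3 drops to a single bond. C5-N6 is drawn triple on the left and double on the right. The step drawn here, read from left to right, is a 1,3-dipolar cycloaddition of a nitrile imine to an alkene.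

Three questions stay open. How high does the saddle point stand above the starting materials? What becomes of that figure from one kind of energy to the next? And from which starting point is the climb to be counted? For the discussion that follows, unless something else is named, barriers are counted from the separated molecules and given in electronic energy, in the gas phase, at ωB97M-V/def2-TZVP//B3LYP-D3(BJ)/def2-SVP. On this convention the step has a barrier of 11.6 kcal/mol above the separated molecules, in electronic energy at ωB97M-V/def2-TZVP//B3LYP-D3(BJ)/def2-SVP in the gas phase.

Now for the other kinds of energy, taken in turn. The zero-point term brings a barrier of 12.7 kcal/mol above the separated molecules, in electronic energy with zero-point energy at ωB97M-V/def2-TZVP//B3LYP-D3(BJ)/def2-SVP in the gas phase. Next comes a barrier of 12.1 kcal/mol above the separated molecules, in enthalpy at ωB97M-V/def2-TZVP//B3LYP-D3(BJ)/def2-SVP in the gas phase. The harmonic free energy brings a barrier of 24.4 kcal/mol above the separated molecules, in free energy (harmonic, 1 atm) at ωB97M-V/def2-TZVP//B3LYP-D3(BJ)/def2-SVP in the gas phase. With the treatment of the low modes changed, the calculation gives a barrier of 24.8 kcal/mol above the separated molecules, in free energy (low modes after Grimme, 1 atm) at ωB97M-V/def2-TZVP//B3LYP-D3(BJ)/def2-SVP in the gas phase. A standard state is the reference condition at which each species in a free energy is taken to stand, and for a dissolved species this is a fixed concentration. On that reference, the harmonic treatment gives a barrier of 22.5 kcal/mol above the separated molecules, in free energy (harmonic, 1 M) at ωB97M-V/def2-TZVP//B3LYP-D3(BJ)/def2-SVP in the gas phase. The low-mode treatment then gives a barrier of 22.9 kcal/mol above the separated molecules, in free energy (low modes after Grimme, 1 M) at ωB97M-V/def2-TZVP//B3LYP-D3(BJ)/def2-SVP in the gas phase.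

The count can also begin elsewhere, because the two partners form a complex, a minimum of its own at the reactant end of the path. How far apart do the two zeros lie? Counted from the complex of the two partners the barrier in electronic energy at B3LYP-D3(BJ)/def2-SVP in the gas phase is 7.4 kcal/mol higher than counted from the separated molecules. Keep basis-set superposition in mind: with a double-zeta basis, partners that sit close use each other's basis functions, so the complex and the saddle point both come out a few kcal/mol too low relative to the separated molecules. And how high is the saddle point above the complex itself? The step from that minimum has a barrier of 17.3 kcal/mol above the complex of the two partners, in electronic energy at ωB97M-V/def2-TZVP//B3LYP-D3(BJ)/def2-SVP in the gas phase. The free energy with the low-mode treatment brings a barrier of 18.9 kcal/mol above the complex of the two partners, in free energy (low modes after Grimme, 1 atm) at ωB97M-V/def2-TZVP//B3LYP-D3(BJ)/def2-SVP in the gas phase.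

Where does the step lead? The path shows a -61.7 kcal/mol reaction energy between the minima at the two ends of the path, in electronic energy at ωB97M-V/def2-TZVP//B3LYP-D3(BJ)/def2-SVP in the gas phase. The geometry method gives a -53.4 kcal/mol reaction energy between the minima at the two ends of the path, in electronic energy at B3LYP-D3(BJ)/def2-SVP in the gas phase.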